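`CCC[C:4]1=[CH:2][CH2:1][CH:5]=[C:3](C)[CH2:11]1`

How much does the group on C4 matter when these rings lose hydrogen, and what else changes along with it?

Let us begin with the drawing. Take the propyl member, with its reacting atoms labelled: `CCC[C:4]1=[CH:2][CH2:1][CH:5]=[C:3](C)[CH2:11]1>>CCC[c:4]1[cH:2][cH:1][cH:5][c:3](C)[cH:11]1.[H][H]`. The ring has six atoms and two double bonds. C1 and C11 are the two ring carbons that each carry a hydrogen to be lost, H1 on C1 and H11 on C11, and they stand opposite each other across the ring. C4 bears the propyl group and is bonded directly to C11. C3 bears the methyl group and is bonded to C11 from the other side. C1 sits between C2 and C5, and neither of those two carries a group. The varied group therefore stands next to one reacting carbon and reaches the other only through C2.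

Three bonds are drawn to change in every member: H1-C1 breaks, C11-H11 breaks and H1-H11 forms. The ring ends as `CCCc1cccc(C)c1`, and the two hydrogens leave as `[H][H]`.

Only the group on C4 differs. Beside the propyl compound stand `CC[C:4]1=[CH:2][CH2:1][CH:5]=[C:3](C)[CH2:11]1` with an ethyl group, `CO[C:4]1=[CH:2][CH2:1][CH:5]=[C:3](C)[CH2:11]1` with a methoxy group and `COC(=O)O[C:4]1=[CH:2][CH2:1][CH:5]=[C:3](C)[CH2:11]1` with a methoxycarbonyloxy group. As drawn, the four fall into two pairs. In the propyl and ethyl members a carbon of the group is bonded to C4, and in the methoxy and methoxycarbonyloxy members an oxygen is bonded to C4. In the methoxycarbonyloxy member that oxygen is also bonded to a carbonyl carbon.

What might one guess before seeing any energy? Working from the structures alone, the forecaster reasoned that the two hydrogens would leave in a somewhat polarized fashion. It argued that a group on C4 feeding electron density into that side should ease the loss. The forecaster judged that the methoxy oxygen would be the strongest such feeder and should give the lowest barrier. The forecaster expected that the methoxycarbonyloxy group would come next because its oxygen shares a lone pair with the carbonyl. The forecaster thought that the ethyl and propyl groups would donate only weakly and should give the two highest barriers. Propyl should sit slightly below ethyl because the larger alkyl group would donate slightly more.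

Now we need energies, and one convention covers them: unless something else is named, an energy here is an electronic energy at ωB97M-V/def2-TZVP on geometries from B3LYP-D3(BJ)/def2-SVP in the gas phase and a barrier is counted from the reactant at its lowest located minimum. On the barriers themselves, the blind forecast that the barriers would rise in the order the methoxy member, the methoxycarbonyloxy member, the propyl member and the ethyl member does not hold: in rising order of the barrier in electronic energy above the reactant at its lowest located minimum at ωB97M-V/def2-TZVP//B3LYP-D3(BJ)/def2-SVP in the gas phase: the propyl member, 50.3 kcal/mol, and the ethyl member, 50.6 kcal/mol, about the same; the methoxy member, 53.2 kcal/mol, and the methoxycarbonyloxy member, 53.8 kcal/mol, about the same. Across the four, the calculation has a range of 3.5 kcal/mol between the lowest and the highest value of the barrier in electronic energy above the reactant at its lowest located minimum at ωB97M-V/def2-TZVP//B3LYP-D3(BJ)/def2-SVP in the gas phase in the series. The companion figure is a range of 2.7 kcal/mol between the lowest and the highest value of the barrier in electronic energy above the reactant at its lowest located minimum at B3LYP-D3(BJ)/def2-SVP in the gas phase in the series.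

How far have the bonds come at the saddle point? One more convention is needed: by bond order is meant the Wiberg bond order in the IAO basis, by charge the IAO charge, at B3LYP-D3(BJ)/def2-SVP. The transition state is central in all four members. Start with a member whose group is bound through carbon: H1-H11 stands at 43% of its change in bond order at the transition state of the propyl member, H1-C1 stands at 51% of its change in bond order and C11-H11 stands at 50% of its change in bond order. At the transition state of the propyl member, H1-C1 and C11-H11 are about equally far along. Then take a member whose group is bound through oxygen: H1-H11 stands at 43% of its change in bond order at the transition state of the methoxy member, H1-C1 stands at 51% of its change in bond order and C11-H11 stands at 50% of its change in bond order. H1-C1 and C11-H11 are about equally far along at the transition state of the methoxy member.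

For the charges, look at the two carbons that give up hydrogen. Here the calculation has -0.15 e on C1 at the transition state of the propyl member and -0.17 e on C11. Beside these stand -0.14 e on C1 at the transition state of the methoxy member and -0.18 e on C11.

Next comes the reaction energy. In rising order of the reaction energy in electronic energy between the separate, relaxed molecules of the two sides at ωB97M-V/def2-TZVP//B3LYP-D3(BJ)/def2-SVP in the gas phase: the propyl member, 2.7 kcal/mol, and the ethyl member, 2.8 kcal/mol, about the same; the methoxycarbonyloxy member, 4.6 kcal/mol, and the methoxy member, 4.7 kcal/mol, about the same. Does the reaction energy go along with the barrier here? Among the four members, in every pair that differs in both, the lower barrier in electronic energy above the reactant at its lowest located minimum at ωB97M-V/def2-TZVP//B3LYP-D3(BJ)/def2-SVP in the gas phase goes with the lower reaction energy between the separate, relaxed molecules of the two sides.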